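Straight off the drawing, here is what sits at the reacting atoms: `O=C1CC[N+:2](=[CH2:9])[N-:3]1.C[C:4]#[C:1]c1ccccc1Cl>>C[C:4]1=[C:1](c2ccccc2Cl)[N:3]2C(=O)CC[N:2]2[CH2:9]1`. As drawn, from left to right, this step is a 1,3-dipolar cycloaddition of an azomethine imine to an alkyne. In the first molecule the ring has five members: N2, N3, the carbonyl carbon bonded to N3, and two methylene carbons leading from that carbonyl carbon back to N2. N3 carries the formal minus charge and has just two neighbours, N2 and the carbonyl carbon. N2 carries the formal plus charge and holds C9 outside the ring through a double bond. C9 is a methylene end with two hydrogens. The second molecule is an alkyne with a substituent on each end: C4 bears a methyl group, and C1 bears a phenyl ring with a chlorine on the carbon next to the point of attachment. Two bonds form: C9-C4 links the methylene end to the methyl-bearing alkyne carbon, and N3-C1 links the negatively charged nitrogen to the aryl-bearing alkyne carbon. C9-N2 drops to a single bond. C4-C1, triple in the alkyne, is drawn double in the product. N2 and N3 are drawn neutral in the product. C9, N2, N3, C1 and C4 make up a new five-membered ring, and it shares the nitrogen-nitrogen bond with the original ring. C9 is now a ring methylene between N2 and C4. Each barrier stands above the separated molecules; barriers are told in electronic energy, at B3LYP-D3(BJ)/def2-SVP; every structure stays as optimised in the gas phase; a solvent model changes the energy alone. For this step a barrier of 2.1 kcal/mol in the gas phase stands beside one of 4.4 kcal/mol in a conductor-like polarizable continuum model of toluene: the change of medium shifts the barrier by +2.3 kcal/mol. Looking at all 187 counted steps of this class, the barrier shifts by a median of +1.7 kcal/mol, in eight of ten steps by +1.0 kcal/mol to +3.0 kcal/mol; this step is one of the counted; it lies within that span. Should a further step of the class come up, its barrier in the gas phase plus 1.7 kcal/mol stands for the one in the conductor-like model of toluene, the margin being 1.3 kcal/mol, the span's greatest distance from the median; the margin is as wide as the shift scatters in the class and says nothing of a model's accuracy; the margin of this class is larger than half of its median shift (1.3 kcal/mol against 1.7 kcal/mol): in eight of ten counted steps the barrier shifts the same way, by +1.0 kcal/mol at one end and +3.0 kcal/mol at the other. With this step's own numbers the rule reads 2.1 kcal/mol plus 1.7 kcal/mol, or 3.8 kcal/mol; in the conductor-like model of toluene the calculation finds 4.4 kcal/mol; the two lie 0.6 kcal/mol apart, inside the margin; the barrier in the gas phase, left as it is, lies 2.3 kcal/mol from the value computed in the conductor-like model of toluene.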